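A: How high is the barrier for this step, and how far does that number differ from one level of theory to another?

B: Two bonds have to be made in `[CH2:5]=[S+:3][O-:4].O=C(c1ccco1)[CH:9]=[CH2:1]>>O=C(c1ccco1)[C@H:9]1[CH2:5][S:3][O:4][CH2:1]1`: C5-C9 and O4-C1. As drawn, from left to right, this step is a 1,3-dipolar cycloaddition of a sulfine (a thiocarbonyl oxide) to an alkene. The methylene carbon C5 of the first molecule joins C9, the carbon that carries the carbonyl group, and the oxygen O4 joins the methylene end C1. As drawn, C5-S3 drops to a single bond, and C9-C1 drops to a single bond in the same step. The five atoms C9, C5, S3, O4 and C1 make up the ring of the product as drawn.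

Now let us take your question in parts. What does it cost to reach the saddle point? What is the reaction energy of the whole step? And how far do those two numbers differ from level to level?

The saddle point and the minima on both sides were optimised at B3LYP-D3(BJ)/def2-SVP, and each other level here is a single point on those geometries. At that saddle point the reacting atoms form a ring of five atoms, in an endo arrangement, with the carbonyl group s-cis to the reacting C9-C1 double bond. Energies are given in electronic energy at B3LYP-D3(BJ)/def2-SVP in the gas phase, unless something else is named, and a barrier is counted from the separated molecules.

For the climb to the saddle point, the calculation gives a barrier in electronic energy above the separated molecules at B3LYP-D3(BJ)/def2-SVP in the gas phase that comes to 4.6 kcal/mol. The whole step comes with a -43.9 kcal/mol reaction energy in electronic energy between the separate, relaxed molecules of the two sides at B3LYP-D3(BJ)/def2-SVP in the gas phase.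

We can now change one thing at a time, beginning with the functional while the basis set stays as it was. This single point yields a barrier in electronic energy above the separated molecules at PBE0-D3(BJ)/def2-SVP//B3LYP-D3(BJ)/def2-SVP in the gas phase that comes to 3.8 kcal/mol. Going from B3LYP-D3(BJ)/def2-SVP to PBE0-D3(BJ)/def2-SVP//B3LYP-D3(BJ)/def2-SVP, in electronic energy in the gas phase, moves the barrier, counted from the separated molecules, by 0.8 kcal/mol, which counts as about the same. The whole step now carries a -51.4 kcal/mol reaction energy in electronic energy between the separate, relaxed molecules of the two sides at PBE0-D3(BJ)/def2-SVP//B3LYP-D3(BJ)/def2-SVP in the gas phase.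

Next we keep that functional and change the basis set. The saddle point now stands at a barrier in electronic energy above the separated molecules at PBE0-D3(BJ)/def2-TZVP//B3LYP-D3(BJ)/def2-SVP in the gas phase that comes to 11.3 kcal/mol. Going from B3LYP-D3(BJ)/def2-SVP to PBE0-D3(BJ)/def2-TZVP//B3LYP-D3(BJ)/def2-SVP, in electronic energy in the gas phase, raises the barrier, counted from the separated molecules, by 6.7 kcal/mol. For the whole step there is a -36.0 kcal/mol reaction energy in electronic energy between the separate, relaxed molecules of the two sides at PBE0-D3(BJ)/def2-TZVP//B3LYP-D3(BJ)/def2-SVP in the gas phase.

Finally, we keep that basis set and take another functional. This single point brings a barrier in electronic energy above the separated molecules at ωB97M-V/def2-TZVP//B3LYP-D3(BJ)/def2-SVP in the gas phase that comes to 15.1 kcal/mol. Its companion for the whole step is a -35.1 kcal/mol reaction energy in electronic energy between the separate, relaxed molecules of the two sides at ωB97M-V/def2-TZVP//B3LYP-D3(BJ)/def2-SVP in the gas phase. Set against the starting level, going from B3LYP-D3(BJ)/def2-SVP to ωB97M-V/def2-TZVP//B3LYP-D3(BJ)/def2-SVP, in electronic energy in the gas phase, raises the barrier, counted from the separated molecules, by 10.6 kcal/mol.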